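Which groups sit on or next to the reacting atoms? That much needs no calculation. In `FC(F)(F)[C:9]#[N+:7][O-:1]` the trifluoromethyl group sits on C9, C9 is triple-bonded to N7, and N7 carries O1, with a positive formal charge on N7 and a negative one on O1. In `COC(=O)[C:4]1=[CH:8]CCC1=O`, a ring of five atoms as drawn, C4 carries the methyl ester group and stands next to the ring ketone carbon, while C8 carries one hydrogen and stands next to a ring methylene. As drawn, from left to right, this step is a 1,3-dipolar cycloaddition of a nitrile oxide to an alkene.

What must change to reach `COC(=O)[C@@:4]12[O:1][N:7]=[C:9](C(F)(F)F)[C@@H:8]1CCC2=O`? C9-C8 forms and O1-C4 forms, two new bonds in all. C8-C4 drops to a single bond, and C9-N7 drops to a double bond. The calculation located the saddle point and the minima on both sides at B3LYP-D3(BJ)/def2-SVP in the gas phase, and at that saddle point the reacting atoms C9, C8, C4, O1 and N7 form a ring of five atoms. Every other level named below is a single point on those structures.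

Two questions stay open. How high is the barrier? And how far does its number differ from one level to the next?

Energies are given in electronic energy at B3LYP-D3(BJ)/def2-SVP in the gas phase, unless something else is named, and a barrier is counted from the separated molecules. The level of the geometry itself gives a 4.8 kcal/mol barrier in electronic energy above the separated molecules at B3LYP-D3(BJ)/def2-SVP in the gas phase. What do the other levels say? Going through them one name after another, the calculation starts from a 12.0 kcal/mol barrier in electronic energy above the separated molecules at B3LYP/6-31G(d)//B3LYP-D3(BJ)/def2-SVP in the gas phase. Beside it stands a 9.1 kcal/mol barrier in electronic energy above the separated molecules at B3LYP-D3(BJ)/def2-TZVP//B3LYP-D3(BJ)/def2-SVP in the gas phase. A further single point yields a 10.6 kcal/mol barrier in electronic energy above the separated molecules at M06-2X/6-311+G(d,p)//B3LYP-D3(BJ)/def2-SVP in the gas phase. The one after that delivers a 10.6 kcal/mol barrier in electronic energy above the separated molecules at ωB97X-D/6-311+G(d,p)//B3LYP-D3(BJ)/def2-SVP in the gas phase, and the remaining one delivers an 8.8 kcal/mol barrier in electronic energy above the separated molecules at ωB97X-D/def2-SVP//B3LYP-D3(BJ)/def2-SVP in the gas phase.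

What of the whole step, from the separate molecules on one side to the product on the other? The level of the geometry arrives at a reaction energy in electronic energy between the separate, relaxed molecules of the two sides at B3LYP-D3(BJ)/def2-SVP in the gas phase that comes to -41.3 kcal/mol. In the same order of names, the next single point brings a reaction energy in electronic energy between the separate, relaxed molecules of the two sides at B3LYP/6-31G(d)//B3LYP-D3(BJ)/def2-SVP in the gas phase that comes to -36.3 kcal/mol. Then comes a reaction energy in electronic energy between the separate, relaxed molecules of the two sides at B3LYP-D3(BJ)/def2-TZVP//B3LYP-D3(BJ)/def2-SVP in the gas phase that comes to -36.2 kcal/mol. After it stands a reaction energy in electronic energy between the separate, relaxed molecules of the two sides at M06-2X/6-311+G(d,p)//B3LYP-D3(BJ)/def2-SVP in the gas phase that comes to -48.8 kcal/mol. The remaining two are a reaction energy in electronic energy between the separate, relaxed molecules of the two sides at ωB97X-D/6-311+G(d,p)//B3LYP-D3(BJ)/def2-SVP in the gas phase that comes to -46.0 kcal/mol and a reaction energy in electronic energy between the separate, relaxed molecules of the two sides at ωB97X-D/def2-SVP//B3LYP-D3(BJ)/def2-SVP in the gas phase that comes to -47.9 kcal/mol.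

One thing still has to be known: how far does each barrier lie from the one at the geometry's own level? Take the names in the order already used. In electronic energy in the gas phase, the change from B3LYP-D3(BJ)/def2-SVP to B3LYP/6-31G(d)//B3LYP-D3(BJ)/def2-SVP raises the barrier, counted from the separated molecules, by 7.2 kcal/mol. Next, in electronic energy in the gas phase, the change from B3LYP-D3(BJ)/def2-SVP to B3LYP-D3(BJ)/def2-TZVP//B3LYP-D3(BJ)/def2-SVP raises the barrier, counted from the separated molecules, by 4.4 kcal/mol. Turning to the following name, in electronic energy in the gas phase, the change from B3LYP-D3(BJ)/def2-SVP to M06-2X/6-311+G(d,p)//B3LYP-D3(BJ)/def2-SVP raises the barrier, counted from the separated molecules, by 5.9 kcal/mol. Then, in electronic energy in the gas phase, the change from B3LYP-D3(BJ)/def2-SVP to ωB97X-D/6-311+G(d,p)//B3LYP-D3(BJ)/def2-SVP raises the barrier, counted from the separated molecules, by 5.9 kcal/mol. Finally, in electronic energy in the gas phase, the change from B3LYP-D3(BJ)/def2-SVP to ωB97X-D/def2-SVP//B3LYP-D3(BJ)/def2-SVP raises the barrier, counted from the separated molecules, by 4.0 kcal/mol.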